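Note to self, groups on the reacting atoms, straight off the drawing: `O=c1o[c:5](-c2ccccc2)[cH:2][cH:7][cH:9]1.Cl[C:1]#[CH:8]>>O=C1O[C@@:5]2(c3ccccc3)[CH:2]=[CH:7][C@@H:9]1[CH:8]=[C:1]2Cl`.

As drawn, from left to right, this step is a Diels-Alder reaction of a 2-pyrone with an alkyne.

The pyrone `O=c1[cH:9][cH:7][cH:2][c:5](-c2ccccc2)o1` is a six-membered ring, and four of its carbons react: C5, C2, C7 and C9. C5 carries the phenyl group, and the ring oxygen stands next to it. C9 carries a hydrogen, and the carbonyl carbon stands next to it. Drawn with localised bonds, the pyrone has its double bonds at C2-C5 and C9-C7.

The alkyne `[CH:8]#[C:1]Cl` is the second molecule, just two carbons joined by a triple bond: C1 with the chlorine, C8 with a hydrogen.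

On the product side there is one molecule, the bicycle `O=C1O[C@@:5]2(c3ccccc3)[CH:2]=[CH:7][C@@H:9]1[CH:8]=[C:1]2Cl`. Its bridgeheads are C5 and C9, both drawn with a defined configuration. Three bridges link them: the ring oxygen with the carbonyl carbon, C2 with C7, and C1 with C8.

Two bonds form, C9-C8 and C5-C1, and none breaks. The new C5-C1 bond links the phenyl-bearing carbon to the chlorine-bearing carbon. The new C9-C8 bond links two carbons that each carry a hydrogen.

C2-C5 drops to a single bond, and C9-C7 drops to a single bond. C7-C2 rises to a double bond. C8-C1 is a double bond on the product side, with the chlorine still on C1.

Both reaction energies are taken between the separate, relaxed molecules of the two sides, the reactant side's energy being taken off the product side's; everything here is at B3LYP-D3(BJ)/def2-SVP in the gas phase, the geometries and harmonic frequencies too; throughout this class two molecules become one. This step's reaction energy is -37.3 kcal/mol in electronic energy and -33.8 kcal/mol with zero-point energy: a correction of +3.5 kcal/mol. Every vibration keeps some energy even at absolute zero, its zero-point energy; one molecule made from two has more vibrations than the two had together. Whatever the class, over 22,029 computed steps in which two molecules become one, the largest with 28 non-hydrogen atoms, the middle one of the corrections is +4.5 kcal/mol; four in five stay between +3.4 kcal/mol and +5.6 kcal/mol; where no class is known, add 4.5 kcal/mol to the electronic reaction energy and keep a margin of 1.1 kcal/mol. That margin comes from the classes counted, most of them cycloadditions, and holds less often outside them. Among 389 counted steps of this class the median correction is +4.1 kcal/mol; +3.7 kcal/mol to +4.6 kcal/mol holds four in five; the step told here stands under that range. With the class known, add 4.1 kcal/mol to a further step's electronic reaction energy to get the one with zero-point energy, with a margin of 0.5 kcal/mol (how far that range reaches from its median); the margins told here describe the correction's spread, not the reaction energy's accuracy. The coarser rule, worked on this step, gives -32.8 kcal/mol where the calculation has -33.8 kcal/mol: 1.0 kcal/mol apart, inside the coarser rule's margin of 1.1 kcal/mol. Worked with the class's median, -37.3 kcal/mol plus 4.1 kcal/mol comes to -33.2 kcal/mol, 0.6 kcal/mol from the computed -33.8 kcal/mol, outside the class's margin of 0.5 kcal/mol; the nearer estimate is the class's.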